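Take a look at the reaction as drawn, `O/[C-:5]=[NH+:1]/C1CC1.C[CH3:3]>>C[CH2:3][CH:5](O)[NH:1]C1CC1`, and begin with what sits on the reacting atoms. C5 carries a hydroxyl group and a formal negative charge, and it is doubly bonded to N1. N1 carries a formal positive charge, one hydrogen and a cyclopropyl group, a three-membered ring. The other partner is ethane: C3 is a methyl carbon bound to a second methyl carbon, and H3 is one of its hydrogens.

What has to happen? Compare the two sides. In the product, C5 holds both the former H3 and C3, so C3-H3 breaks, and two new bonds form at that one carbon, C5-H3 and C5-C3. C5-N1 drops to a single bond. And where is the ring? At the saddle point, three of the four named atoms form a ring: C3, H3 and C5. C5-N1 is the changing bond outside it.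

That saddle point and the minima on both sides of it were optimised at B3LYP-D3(BJ)/def2-SVP. Every other level you meet today is a single point on those geometries. So you have two questions in front of you. What does a change of level do to this barrier, and by how much? How high does the barrier stand at each level?

Let us fix our terms. What follows is electronic energy at B3LYP-D3(BJ)/def2-SVP in the gas phase wherever nothing else is named, with each barrier counted from the separated molecules.

Begin with the dispersion term: at B3LYP-D3(BJ)/def2-SVP, in electronic energy, the D3(BJ) dispersion term lowers the barrier, counted from the separated molecules, by 6.2 kcal/mol. Now turn to a second level. Where does M06-2X/def2-TZVP take you? In electronic energy in the gas phase, the change from B3LYP-D3(BJ)/def2-SVP to M06-2X/def2-TZVP//B3LYP-D3(BJ)/def2-SVP raises the barrier, counted from the separated molecules, by 7.7 kcal/mol. And the next one, ωB97M-V/def2-TZVP? In electronic energy in the gas phase, the change from B3LYP-D3(BJ)/def2-SVP to ωB97M-V/def2-TZVP//B3LYP-D3(BJ)/def2-SVP raises the barrier, counted from the separated molecules, by 9.8 kcal/mol.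

Those are the shifts. What are the barriers themselves, in the same order of levels? With the saddle point and the minima on both sides kept as optimised at B3LYP-D3(BJ)/def2-SVP, the barrier in electronic energy above the separated molecules in the gas phase comes to 36.9 kcal/mol at B3LYP-D3(BJ)/def2-SVP, 43.0 kcal/mol at B3LYP/def2-SVP, 44.5 kcal/mol at M06-2X/def2-TZVP and 46.7 kcal/mol at ωB97M-V/def2-TZVP.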